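`C[Si](C)(C)OC[C@:8]1(F)[N:9]=[N:3]1`

The bonds at stake are C8-N9 and C8-N3, in the reaction `C[Si](C)(C)OC[C@:8]1(F)[N:9]=[N:3]1>>C[Si](C)(C)OC[C:8]F.[N:9]#[N:3]`. Both break, and no bond is drawn as forming. C8, N9 and N3 make up a three-membered ring on the left. On the right that ring is open, C8 bears the fluorine and the methylene carbon with its trimethylsilyloxy group and nothing else, and N9-N3, drawn double in the ring, is drawn triple in the free dinitrogen. The step drawn here, read from left to right, is a loss of dinitrogen from a diazirine to a carbene.

How high is the saddle point between these two ends? What does the word barrier stand for once the kind of energy is varied, and how far does the number move when other levels of theory are applied to the same structures? Every such answer needs a stated reference. Barriers are counted from the reactant at its lowest located minimum; unless something else is named they are given in electronic energy, in the gas phase, at ωB97M-V/def2-TZVP//B3LYP-D3(BJ)/def2-SVP. The calculation finds a barrier of 34.6 kcal/mol at ωB97M-V/def2-TZVP//B3LYP-D3(BJ)/def2-SVP in the gas phase, in electronic energy, above the reactant at its lowest located minimum.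

That figure is the bare electronic energy, the first rung of a ladder. Zero-point energy is the vibrational energy that a molecule keeps even in its lowest quantum state. With that term included, the step shows a barrier of 32.2 kcal/mol at ωB97M-V/def2-TZVP//B3LYP-D3(BJ)/def2-SVP in the gas phase, in electronic energy with zero-point energy, above the reactant at its lowest located minimum. Enthalpy comes next, with a barrier of 32.5 kcal/mol at ωB97M-V/def2-TZVP//B3LYP-D3(BJ)/def2-SVP in the gas phase, in enthalpy, above the reactant at its lowest located minimum. Free energy then brings a barrier of 32.3 kcal/mol at ωB97M-V/def2-TZVP//B3LYP-D3(BJ)/def2-SVP in the gas phase, in free energy (harmonic, 1 atm), above the reactant at its lowest located minimum. A treatment of the low modes of its own gives a barrier of 32.1 kcal/mol at ωB97M-V/def2-TZVP//B3LYP-D3(BJ)/def2-SVP in the gas phase, in free energy (low modes after Grimme, 1 atm), above the reactant at its lowest located minimum. The choice of standard state is the last rung, and here the calculation places a barrier of 32.3 kcal/mol at ωB97M-V/def2-TZVP//B3LYP-D3(BJ)/def2-SVP in the gas phase, in free energy (harmonic, 1 M), above the reactant at its lowest located minimum and a barrier of 32.1 kcal/mol at ωB97M-V/def2-TZVP//B3LYP-D3(BJ)/def2-SVP in the gas phase, in free energy (low modes after Grimme, 1 M), above the reactant at its lowest located minimum.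

The geometries come from a second level of theory, and the same ladder can be walked there, each rung counted as a shift from the electronic energy at that level. On the first rung, going from electronic energy to electronic energy with zero-point energy at B3LYP-D3(BJ)/def2-SVP in the gas phase lowers the barrier, counted from the reactant at its lowest located minimum, by 2.4 kcal/mol. On the free-energy rung, going from electronic energy to free energy (harmonic, 1 atm) at B3LYP-D3(BJ)/def2-SVP in the gas phase lowers the barrier, counted from the reactant at its lowest located minimum, by 2.3 kcal/mol.

Now the kind of energy stays fixed at electronic energy and the structures stay fixed too, while the method changes. Level after level on the same structures (the saddle point and the minima on both sides, from B3LYP-D3(BJ)/def2-SVP), the barrier in electronic energy above the reactant at its lowest located minimum in the gas phase reads 34.2 kcal/mol at B3LYP-D3(BJ)/def2-SVP, 38.7 kcal/mol at M06-2X/6-31G(d), 40.4 kcal/mol at PBE0-D3(BJ)/def2-SVP, 36.4 kcal/mol at ωB97X-D/def2-TZVP and 34.6 kcal/mol at ωB97M-V/def2-TZVP. Each of these can be set against the level that supplied the geometries. From B3LYP-D3(BJ)/def2-SVP to M06-2X/6-31G(d)//B3LYP-D3(BJ)/def2-SVP the barrier, counted from the reactant at its lowest located minimum, rises by 4.5 kcal/mol; both barriers are in electronic energy in the gas phase. In the same comparison, from B3LYP-D3(BJ)/def2-SVP to PBE0-D3(BJ)/def2-SVP//B3LYP-D3(BJ)/def2-SVP the barrier, counted from the reactant at its lowest located minimum, rises by 6.2 kcal/mol; both barriers are in electronic energy in the gas phase. Last of the three, from B3LYP-D3(BJ)/def2-SVP to ωB97X-D/def2-TZVP//B3LYP-D3(BJ)/def2-SVP the barrier, counted from the reactant at its lowest located minimum, rises by 2.2 kcal/mol; both barriers are in electronic energy in the gas phase. The saddle point itself is one and the same structure in all these comparisons.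

Where does the step lead, once C8 has parted from N9 and N3? The step has a reaction energy of 4.6 kcal/mol at ωB97M-V/def2-TZVP//B3LYP-D3(BJ)/def2-SVP in the gas phase, in electronic energy, between the minima at the two ends of the path. The calculation also gives a reaction energy of 9.6 kcal/mol at B3LYP-D3(BJ)/def2-SVP in the gas phase, in electronic energy, between the minima at the two ends of the path.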